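Let us put the step on the board: `CC(C)(c1cc(C)c2c([c:8]1[O-:1])[nH]c(n2)C(F)(F)F)C.[CH3:5][Cl:3]>>CC(c1cc(c2c([c:8]1[O:1][CH3:5])[nH]c(n2)C(F)(F)F)C)(C)C.[Cl-:3]`. O1-C5 forms and C5-Cl3 breaks. As drawn, the step is an SN2 attack on an alkyl halide by an aryloxide. Now we read what stands around the reacting atoms. O1 is bonded to C8, a carbon of the benzene ring, and on the left it carries the negative charge. One ring neighbour of C8 bears the tert-butyl group. The other neighbour is a fusion carbon, joined to the ring nitrogen that carries a hydrogen, and the fused ring bears the trifluoromethyl group. C5 carries three hydrogens and Cl3. On the right, O1 holds the methyl group and the negative charge stands on Cl3, now a lone chloride.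

That gives us our questions for the saddle point. How long are the two changing bonds there? What angle do O1, C5 and Cl3 make? How far has each bond changed?

We begin with the lengths. The transition state has O1-C5 of length 1.98 Å and C5-Cl3 at 2.25 Å in the transition state. For comparison we write the two outer pictures beside it, with a C5-Cl3 separation of 1.80 Å in the path's first minimum and O1-C5 at 1.43 Å at the path's end. The angle comes next, and we read O1-C5-Cl3 at 178° in the transition state.

To say how far a bond has changed we need a convention: GFN2-xTB provided charges and Wiberg bond orders. The computed saddle point has O1-C5 with a bond order of 0.39 at the transition state and C5-Cl3 with a bond order of 0.49. C8-O1 is drawn single on both sides. Beside them stands C8-O1 with a bond order of 1.26.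

Which partner gives electrons? The substrate has given up charge at the transition state, and the chloromethane has taken up charge at the saddle point.

One question is left: how large is the barrier? Energies and structures come from a neural network potential named OrbMol v2. For the energies, values are gas-phase electronic energy, measured from the two partners' complex, unless said otherwise. The calculation yields an 18.2 kcal/mol barrier. One starting conformer lies behind the barrier. The potential was trained to match ωB97M-V with def2-TZVPD.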